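Start with what sits at the reacting atoms in the drawing: `[BH3-:3][NH3+:9].CCC[C:8](C1CC1)=[O:5]>>[BH2:3][NH2:9].CCC[C@@H:8](C1CC1)[OH:5]`. The step drawn here, read from left to right, is a transfer of two hydrogens from an amine borane to a carbonyl group. The carbonyl partner is a ketone: C8 carries a propyl chain on one side and a cyclopropyl group on the other, and it is double-bonded to O5. The other molecule is ammonia borane, with B3 joined to N9. Each of those two atoms carries three hydrogens, and the drawing puts a formal negative charge on B3 and a formal positive charge on N9. Of these hydrogens, H9 sits on N9 and H3 sits on B3. H9 passes from N9 to O5: the H9-N9 bond breaks and the H9-O5 bond forms. H3 passes from B3 to C8: the B3-H3 bond breaks and the H3-C8 bond forms. C8-O5 drops to a single bond. On the right, B3 and N9 each carry two hydrogens and neither has a formal charge. The ketone has become an alcohol, with O5 bearing the former H9, and C8 bears four different groups, drawn in one configuration. A solvent model enters by single points alone, on the geometries optimised in the gas phase; one level serves throughout, B3LYP-D3(BJ)/def2-SVP, and the energies are electronic; as its zero a barrier has the separated molecules. This step's barrier stands at 12.3 kcal/mol in a conductor-like polarizable continuum model of acetonitrile and at 13.6 kcal/mol in the SMD (solvation model based on density) continuum model of acetonitrile: a change of +1.3 kcal/mol. Among the steps counted for the class, 292 in all, the shift of the barrier has +1.4 kcal/mol as its median and +1.1 kcal/mol to +1.6 kcal/mol as the span of eight in ten; this step is one of the counted; it lies within that span. Where a further step of this class comes in, the barrier in the SMD model of acetonitrile is estimated as the one in the conductor-like model of acetonitrile plus 1.4 kcal/mol, in most cases within 0.3 kcal/mol, the farthest that the span runs from its median; that margin is on the change of model alone. Worked through for this step, 12.3 kcal/mol plus 1.4 kcal/mol equals 13.7 kcal/mol; the calculation in the SMD model of acetonitrile gives 13.6 kcal/mol; the two lie 0.1 kcal/mol apart, inside the margin; without the 1.4 kcal/mol of the rule the gap is 1.3 kcal/mol.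

How often such an estimate holds was counted on some computed cases of the class; for further cases it may hold less often.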